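Let us begin at the reactant end of the path, before any bond has started to change. Your whole step, with its reacting atoms labelled, is `c1cc([C@@H:3]2[CH:4]=[CH:9][CH2:8][N:7]=[N:2]2)co1>>c1cc(/[CH:3]=[CH:4]\[CH:9]=[CH2:8])co1.[N:2]#[N:7]`. As drawn, from left to right, this step is a retro-Diels-Alder loss of dinitrogen from a 3,6-dihydropyridazine to a diene.

What do you have in hand at the start? You have one molecule, `[CH:9]1=[CH:4][C@@H:3](c2ccoc2)[N:2]=[N:7][CH2:8]1`, and it contains a six-membered ring. Walk round that ring: C3, C4, C9, C8, N7, N2, and back to C3. As drawn, C4-C9 is a double bond and N7-N2 is a double bond, and the remaining ring bonds are single. C3 and C8 are the two ring carbons bonded to nitrogen.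

What sits on these atoms? C3 carries one hydrogen and a furan ring, and it is a stereocentre as drawn. The furan is attached through a ring carbon that has no bond to the furan oxygen. C8 is a methylene carbon with two hydrogens and no other group. C4 and C9 each carry one hydrogen. N2 and N7 carry nothing beyond their ring bonds. The two ends of the ring therefore differ: N2 is bonded to the carbon bearing the furan, and N7 to the methylene carbon.

Which bonds have to go? Two bonds break: C3-N2 and C8-N7. No new bond joins atoms that were apart in the reactant, and every other change is one of bond order. C3-C4 rises to a double bond. C9-C8 rises to a double bond. C4-C9 drops to a single bond. N7-N2 rises to a triple bond.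

What do you hold at the far end of the path? There are two molecules. N2 and N7 leave as `N#N`. The four carbons stay behind as an open chain, the diene `[CH2:8]=[CH:9]/[CH:4]=[CH:3]\c1ccoc1`, running C3, C4, C9, C8. C8 is now its terminal methylene carbon. C3 still carries its hydrogen and the furan ring, and as drawn the furan ring and C9 stand cis across C3-C4. None of the furan atoms is labelled, and the furan ring is drawn alike on both sides of the reaction.

Counted from the minimum at the reactant end of the path, the energies are electronic, at B3LYP-D3(BJ)/def2-SVP in the gas phase; how far a bond has come is measured by the share made of its change in Wiberg bond order from end to end of the path. The barrier comes to 8.5 kcal/mol, the reaction energy to -35.4 kcal/mol. The saddle point has C3-N2 at 1.94 Å (bond order 0.52) and C8-N7 at 1.72 Å (bond order 0.67). There the two breaking bonds have come 37% of their way on the mean; in its class, 274 steps computed alike, the median is 38% and eight of ten lie between 35% and 41%: this step lies inside that span. Cut in two at their median reaction energy, -31.5 kcal/mol, these steps part so: the more downhill half has its saddle points at a median of 38%, the other half at 39%: in this class the two halves do not part clearly; this step is of the more downhill half. Three classes, computed alike and ordered by their median reaction energies, each with that median and, behind it, the median of how far the bonds have come at its saddle points: this step's class, 274 steps: -31.5 kcal/mol, 38%; a [2+2] cycloaddition of two ketenes to a cyclobutane-1,3-dione, 68 steps: -27.8 kcal/mol, 39%; a [1,5]-sigmatropic shift of a silyl group around a cyclopentadiene ring, 152 steps: +1.4 kcal/mol, 51%.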